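`C=C[O-:2].CO[C:1](=O)[C:8](F)=[CH2:9]`

The alkene carbon C8 carries a fluorine atom and is joined to C1, the carbonyl carbon of the methyl ester group, while the other alkene carbon, C9, is an unsubstituted methylene end. The second partner is a small anion: its formal negative charge stands on O2, and O2 is bonded to one carbon of a carbon-carbon double bond. The reaction as drawn is `C=C[O-:2].CO[C:1](=O)[C:8](F)=[CH2:9]>>C=C[O:2][CH2:9]/[C:8](F)=[C:1](/[O-])OC`. O2-C9 forms as the new bond. C9-C8 and the carbonyl bond each drop to a single bond, and C8-C1 rises to a double bond, so the formal negative charge ends on the former carbonyl oxygen at C1. The product keeps the carbon-carbon double bond of the anion, and O2 now links that unit to C9. No atom leaves either partner.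

The step drawn here, read from left to right, is a conjugate addition to an unsaturated carbonyl compound.

The forecaster reasoned that a new carbon-oxygen sigma bond would be gained at the cost of a pi bond. It reasoned that the charge would pass from an oxygen-centred anion into an ester enolate of somewhat lower stability. The two anions should be solvated alike in a polar continuum. The forecaster concluded that the balance would be a net release of energy. A barrier should still stand in the way, since charge would have to be pushed into the fluorinated carbon C8 and O2 would have to lose part of its solvation near C9.

The next question is how high the saddle point stands, and one convention governs the heights below: what follows is electronic energy at ωB97M-V/def2-TZVP on geometries from B3LYP-D3(BJ)/ma-def2-SVP (with p functions on hydrogen) in a conductor-like polarizable continuum model of dimethyl sulfoxide wherever nothing else is named, with each barrier counted from the separated molecules; the geometries were optimised in that medium too. On that footing the addition of O2 to C9 faces a barrier in electronic energy above the separated molecules at ωB97M-V/def2-TZVP//B3LYP-D3(BJ)/ma-def2-SVP (with p functions on hydrogen) in a conductor-like polarizable continuum model of dimethyl sulfoxide that comes to 6.6 kcal/mol. The blind forecast of 11.0 kcal/mol for the barrier in electronic energy above the separated molecules at ωB97M-V/def2-TZVP//B3LYP-D3(BJ)/ma-def2-SVP (with p functions on hydrogen) in a conductor-like polarizable continuum model of dimethyl sulfoxide came out 4.4 kcal/mol too high.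

The other kinds of energy start from this bare electronic value. The first of them brings a barrier in electronic energy with zero-point energy above the separated molecules at ωB97M-V/def2-TZVP//B3LYP-D3(BJ)/ma-def2-SVP (with p functions on hydrogen) in a conductor-like polarizable continuum model of dimethyl sulfoxide that comes to 8.0 kcal/mol. Enthalpy comes next, with a barrier in enthalpy above the separated molecules at ωB97M-V/def2-TZVP//B3LYP-D3(BJ)/ma-def2-SVP (with p functions on hydrogen) in a conductor-like polarizable continuum model of dimethyl sulfoxide that comes to 7.6 kcal/mol. The free energy of activation is the difference in free energy between the saddle point and its starting state, which joins an entropy term to the enthalpy. The first free-energy figure is a barrier in free energy (harmonic, 1 atm) above the separated molecules at ωB97M-V/def2-TZVP//B3LYP-D3(BJ)/ma-def2-SVP (with p functions on hydrogen) in a conductor-like polarizable continuum model of dimethyl sulfoxide that comes to 19.2 kcal/mol. The treatment of the low modes then brings a barrier in free energy (low modes after Grimme, 1 atm) above the separated molecules at ωB97M-V/def2-TZVP//B3LYP-D3(BJ)/ma-def2-SVP (with p functions on hydrogen) in a conductor-like polarizable continuum model of dimethyl sulfoxide that comes to 19.9 kcal/mol. The molar standard state leads to a barrier in free energy (low modes after Grimme, 1 M) above the separated molecules at ωB97M-V/def2-TZVP//B3LYP-D3(BJ)/ma-def2-SVP (with p functions on hydrogen) in a conductor-like polarizable continuum model of dimethyl sulfoxide that comes to 18.0 kcal/mol. Its harmonic counterpart is a barrier in free energy (harmonic, 1 M) above the separated molecules at ωB97M-V/def2-TZVP//B3LYP-D3(BJ)/ma-def2-SVP (with p functions on hydrogen) in a conductor-like polarizable continuum model of dimethyl sulfoxide that comes to 17.3 kcal/mol.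

All of these heights use the separated molecules as their zero. The two partners also form a complex at the reactant end of the path, and that minimum is a second starting point for the count. From that complex the calculation has a barrier in electronic energy above the complex of the two partners at ωB97M-V/def2-TZVP//B3LYP-D3(BJ)/ma-def2-SVP (with p functions on hydrogen) in a conductor-like polarizable continuum model of dimethyl sulfoxide that comes to 9.9 kcal/mol. The same saddle point and the same zero show a barrier in free energy (low modes after Grimme, 1 M) above the complex of the two partners at ωB97M-V/def2-TZVP//B3LYP-D3(BJ)/ma-def2-SVP (with p functions on hydrogen) in a conductor-like polarizable continuum model of dimethyl sulfoxide that comes to 12.3 kcal/mol. The distance between the two zeros can also be stated for the method of the geometries. Counted from the complex of the two partners the barrier in electronic energy at B3LYP-D3(BJ)/ma-def2-SVP (with p functions on hydrogen) in a conductor-like polarizable continuum model of dimethyl sulfoxide is 2.8 kcal/mol higher than counted from the separated molecules. Keep basis-set superposition in mind: with a double-zeta basis, partners that sit close use each other's basis functions, so the complex and the saddle point both come out a few kcal/mol too low relative to the separated molecules.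

What remains is where the step leads. The geometry method returns a reaction energy of 4.9 kcal/mol in electronic energy between the minima at the two ends of the path at B3LYP-D3(BJ)/ma-def2-SVP (with p functions on hydrogen) in a conductor-like polarizable continuum model of dimethyl sulfoxide. The path closes with a reaction energy of 5.1 kcal/mol in electronic energy between the minima at the two ends of the path at ωB97M-V/def2-TZVP//B3LYP-D3(BJ)/ma-def2-SVP (with p functions on hydrogen) in a conductor-like polarizable continuum model of dimethyl sulfoxide. The two sides show a reaction energy of 1.4 kcal/mol in electronic energy between the separate, relaxed molecules of the two sides at ωB97M-V/def2-TZVP//B3LYP-D3(BJ)/ma-def2-SVP (with p functions on hydrogen) in a conductor-like polarizable continuum model of dimethyl sulfoxide. The blind forecast of -6.0 kcal/mol for the reaction energy in electronic energy between the separate, relaxed molecules of the two sides at ωB97M-V/def2-TZVP//B3LYP-D3(BJ)/ma-def2-SVP (with p functions on hydrogen) in a conductor-like polarizable continuum model of dimethyl sulfoxide came out 7.4 kcal/mol too low.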